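Let us put the step on the board and read it from left to right: `c1([C@@H](C)NC(CC2([C@@]([O-:2])(OCC(F)(F)F)[NH+:6]3CCCC3)Cc3c(C2)cccc3)=O)cc2c(cccc2)o1.c1cc[nH:4][c:8](=[O:3])c1>>C(N[C@@H](c1oc2ccccc2c1)C)(=O)CC1(Cc2ccccc2C1)[C@](OCC(F)(F)F)([OH:2])[N:6]1CCCC1.c1cc[c:8]([n:4]c1)[OH:3]`

The forecaster thought first of the charges: an alkoxide oxygen and a protonated amine on one carbon should sit there with nothing to screen them. It reasoned that the reactant would be poorly stabilised. The forecaster expected the collapse of that charge separation to be strongly downhill. It assumed that the two molecules would lie preorganised in a cyclic array. The forecaster reasoned that heavy-atom compression and a shift of the protons should then be all that the step needs. It concluded that the barrier should reflect that shift and nothing more.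

For the transition state the forecaster reasoned that H4 should go to O2 ahead of the other proton. It argued that these two should make the most acidic-to-most-basic pairing, a premise that is probably mistaken, since the ammonium proton H6 ought to be more acidic than H4 of the neutral pyridone. The forecaster pictured N4-H4 as clearly stretched beyond an ordinary length. It thought that O3 should gain negative charge as N4 loses its proton and should then pull H6 from N6. The forecaster expected H6-O3 to have shortened from a mere contact without being fully formed. It reasoned that H6 should lag slightly at an early saddle point.

Now we read the labels for ourselves. In the substrate O2 bears the formal negative charge, and N6 bears H6 and the formal positive charge. O2 and N6 share one carbon, which also carries the trifluoroethoxy group. In the pyridone H4 sits on N4, and O3 is double-bonded to C8. Two bonds form, O2-H4 and H6-O3, and two break, N6-H6 and N4-H4. The drawing shows a proton relay by way of 2-pyridone that turns a zwitterionic tetrahedral adduct into the neutral form.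

We come now to the height of the step. Barriers count from the minimum on the reactant side, in gas-phase electronic energy, unless noted; at the reactant end the molecules form a single complex. Both energies and geometries were computed with a neural network potential named OrbMol v2. For this step the calculation finds a 6.0 kcal/mol barrier. The blind forecast of 2.5 kcal/mol for the barrier lies 3.5 kcal/mol under the calculated value. One initial conformer stands behind the barrier.

Now to the bonds at the transition state, where we want to know how far each has changed. The Wiberg bond orders stem from GFN2-xTB. On the side of the substrate we read O2-H4 with a bond order of 0.65 in the transition state and N6-H6 with a bond order of 0.56. On the side of the pyridone we read N4-H4 with a bond order of 0.20 and H6-O3 with a bond order of 0.31. Within the pyridone there is O3-C8 with a bond order of 1.31.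

The lengths come next, one bond at a time. At the oxygen of the substrate the optimised structures have O2-H4 measuring 1.06 Å at the saddle, beside O2-H4 of length 0.99 Å at the end of the path. At its nitrogen we write down N6-H6 measuring 1.04 Å at the reactant end, beside N6-H6 at 1.17 Å in the transition state. We turn to the nitrogen of the pyridone, where the computation shows N4-H4 of length 1.05 Å at the reactant end of the path and N4-H4 measuring 1.52 Å in the transition state. The forecast of 1.25 Å for N4-H4 is 0.27 Å shorter than the calculated value. There remains the oxygen of the pyridone, with H6-O3 measuring 0.99 Å at the product end and H6-O3 measuring 1.35 Å in the transition state. The guess of 1.40 Å for H6-O3 is 0.05 Å longer than the calculated value. The potential was built to copy ωB97M-V with def2-TZVPD. The energy of the saddle point was lowered by three tenths of a kcal/mol, a correction fitted to DFT on similar steps.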